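Look at the reactant with me, `C=[C:8]([O:6]C)[C:4](N)=[C:2]=[O:7]`, and read off what sits where. C8 carries a terminal methylene group and the methoxy oxygen O6. C8 is joined to C4, which bears the amino group. C4 in turn is doubly bonded to C2, and C2 is doubly bonded to O7, so two double bonds meet at C2. Now the product, `C=[C:8]=[C:4](N)[C:2](=[O:7])[O:6]C`. What has happened to the methoxy group? It has left C8 and sits on C2, next to O7. On the list of changes, O6-C2 forms and C8-O6 breaks. As drawn, C4-C2 drops to a single bond and C8-C4 rises to a double bond. C8 now stands between two double bonds. The reacting atoms C8, C4, C2 and O6 make a ring of four atoms at the transition state.

What would you say from the structures alone? A forecaster who saw no number tried just that. The forecaster reasoned that a lone pair on O6 would find C2 a ready place to attack, so the new bond should be made ahead of the loss of the old one. It thought that the old bond would give way only once the new one was largely in place. The forecaster judged the product to be the more stable arrangement, and it inferred that the transition state should therefore be early. It expected the whole shift to run in one stage through one transition state. The forecaster argued that the lone pair would spare the four-atom ring the cost of a forbidden shift, while the amino group should add a little to the barrier.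

Now walk along the path. Two conventions are needed here: what follows is electronic energy at B3LYP-D3(BJ)/def2-SVP in the gas phase wherever nothing else is named, with each barrier counted from the minimum at the reactant end of the path. Also, the bond orders are of Wiberg's kind, in the IAO basis and the charges are IAO charges.

Where do O6 and its two carbon partners stand at our opening stop on the path? 25% into the stretch of the path in which the bonds change, the electronic energy at B3LYP-D3(BJ)/def2-SVP in the gas phase stands at 14.4 kcal/mol above the minimum at the reactant end of the path; O6-C2 is 2.07 Å long (bond order 0.16), C8-O6 is 1.41 Å long (0.94).

How high is the top? At the saddle point the calculation finds a barrier of 37.2 kcal/mol in electronic energy above the minimum at the reactant end of the path at B3LYP-D3(BJ)/def2-SVP in the gas phase. A second level on the same geometry gives a barrier of 37.9 kcal/mol in electronic energy above the minimum at the reactant end of the path at ωB97M-V/def2-TZVP//B3LYP-D3(BJ)/def2-SVP in the gas phase. On the height, then: the blind forecast of 30.0 kcal/mol for the barrier in electronic energy above the minimum at the reactant end of the path at B3LYP-D3(BJ)/def2-SVP in the gas phase came out 7.2 kcal/mol too low.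

Where along the stretch does that top lie? The transition state lies at 62% of the stretch of the path in which the bonds change. As for its position, the blind forecast that the transition state would be early does not hold: judged by how far the bond changes have come, the transition state is central.

Next, look at the two bonds to O6 one by one. For the new bond, O6-C2 is half changed at 54% of the stretch of the path in which the bonds change. For the old bond, C8-O6 is half changed at 61% of that stretch. Turning to the sequence: the blind forecast that O6-C2 would change before C8-O6 along the path has the numbers leaning in its favour: they put O6-C2 ahead, though not by enough on every measure for a firm call.

And how many stages does the path have? The forecast that the path would run in one stage holds: along the path the bonds change in one stage.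

Finally, go to the end of the stretch and look once more at O6 between C2 and C8. 100% into the stretch of the path in which the bonds change, the electronic energy at B3LYP-D3(BJ)/def2-SVP in the gas phase stands at 7.1 kcal/mol above the minimum at the reactant end of the path; O6-C2 is 1.37 Å long (bond order 1.00), C8-O6 is 2.40 Å long (0.02).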